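Bonds to make and break, by the labels of `C1CC1[C:7]([CH:6]=[CH2:8])=[O:9].C1C[CH:2]=[CH:3]1>>C1CC1[C:7]1=[CH:6][CH2:8][C@H:3]2CC[C@H:2]2[O:9]1`: C8-C3 forms and O9-C2 forms, while C8-C6, C7-O9 and C3-C2 each drops to a single bond and C6-C7 rises to a double bond.

The step drawn here, read from left to right, is a hetero-Diels-Alder reaction of a heterodiene with an alkene.

The heterodiene is the ketone `[CH2:8]=[CH:6][C:7](=[O:9])C1CC1`: the terminal methylene carbon C8 is double-bonded to C6, C6 is joined to the carbonyl carbon C7, and C7 carries O9 and a cyclopropyl ring. The alkene is cyclobutene, `[CH:2]1=[CH:3]CC1`, with its double bond inside the four-membered ring; C2 and C3 each bear one hydrogen and one ring methylene group. At the saddle point the reacting atoms form a ring of six atoms, and the arrangement is exo: the rest of the ring that holds C3 and C2 points away from C6 and C7. The product `[CH:6]1=[C:7](C2CC2)[O:9][C@@H:2]2CC[C@@H:3]2[CH2:8]1` has a new six-membered ring containing O9, fused to the four-membered ring at C3 and C2. C2 now bears O9 and one hydrogen, C3 bears C8 and one hydrogen, and the cyclopropyl ring stands on the doubly bonded C7.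

Measured from the separated molecules, the two barriers share one level, B3LYP-D3(BJ)/def2-SVP in the gas phase, which also gave geometries and harmonic frequencies; in this class two molecules meet at the saddle point. Zero-point energy is what a molecule's vibrations keep at absolute zero; a barrier takes in its change from starting point to saddle point. This step's barrier is 14.9 kcal/mol in electronic energy and 16.6 kcal/mol with zero-point energy: a correction of +1.7 kcal/mol. 153 steps of the class are counted: their median correction is +1.7 kcal/mol, and four of five run from +1.4 kcal/mol to +2.0 kcal/mol; this step's correction lies inside that range. A margin of 0.3 kcal/mol around the electronic barrier plus 1.7 kcal/mol took in at least four in five of these steps: keep it for a further step. Applied here the rule yields 16.6 kcal/mol, the calculation 16.6 kcal/mol; that leaves 0.0 kcal/mol, which is inside the margin.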